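`C=[C:1]=[O:7].CC(C)[C:8](C)=[C:9]=O`

What has to be known before any energy is named? Start with what the drawing gives. C1 is the central carbon of the ketene `C=[C:1]=[O:7]`: it carries a methylene end and is double-bonded to O7. In the second ketene, `C[C:8](=[C:9]=O)C(C)C`, C8 carries a methyl group and an isopropyl group, and C9 is bonded to C8 and to its own oxygen. As drawn, from left to right, this step is a [2+2] cycloaddition of two ketenes to a 4-alkylidene beta-lactone (the diketene type). In the product, C1, O7, C9 and C8 make a four-membered ring; the methylene end stays on C1, outside that ring, and C9 ends up as a carbonyl carbon. C8-C1 forms, and C9-O7 forms. C8-C9 drops to a single bond, and C1-O7 drops to a single bond.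

Where do the geometries come from? The saddle point and the minima on both sides were optimised at B3LYP-D3(BJ)/def2-SVP, and every other level here is a single point on those geometries. Two questions stay open: how high is the barrier at each level, and how far does each number stand from the one at the geometry's own level?

Unless something else is named, an energy here is an electronic energy at B3LYP-D3(BJ)/def2-SVP in the gas phase, and a barrier is counted from the separated molecules. For the two ketenes the calculation gives a barrier in electronic energy above the separated molecules at B3LYP-D3(BJ)/def2-SVP in the gas phase that comes to 17.9 kcal/mol. The step as a whole carries a reaction energy of -30.9 kcal/mol in electronic energy between the separate, relaxed molecules of the two sides at B3LYP-D3(BJ)/def2-SVP in the gas phase.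

Keep the basis set and turn to the next level. On the same geometries there is a barrier in electronic energy above the separated molecules at B3LYP/def2-SVP//B3LYP-D3(BJ)/def2-SVP in the gas phase that comes to 25.0 kcal/mol. Its counterpart for the whole step is a reaction energy of -25.1 kcal/mol in electronic energy between the separate, relaxed molecules of the two sides at B3LYP/def2-SVP//B3LYP-D3(BJ)/def2-SVP in the gas phase. How far from the starting number does that stand? Set against B3LYP-D3(BJ)/def2-SVP, B3LYP/def2-SVP//B3LYP-D3(BJ)/def2-SVP raises the barrier, counted from the separated molecules, by 7.1 kcal/mol, both in electronic energy in the gas phase.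

Now return to the geometry's own level and swap the basis set alone. On those geometries there stands a barrier in electronic energy above the separated molecules at B3LYP-D3(BJ)/6-31G(d)//B3LYP-D3(BJ)/def2-SVP in the gas phase that comes to 16.5 kcal/mol. For the whole step there is a reaction energy of -32.3 kcal/mol in electronic energy between the separate, relaxed molecules of the two sides at B3LYP-D3(BJ)/6-31G(d)//B3LYP-D3(BJ)/def2-SVP in the gas phase. And the distance from the starting number? Set against B3LYP-D3(BJ)/def2-SVP, B3LYP-D3(BJ)/6-31G(d)//B3LYP-D3(BJ)/def2-SVP lowers the barrier, counted from the separated molecules, by 1.4 kcal/mol, both in electronic energy in the gas phase.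

A new name opens the next pair of levels. What stands there first is a barrier in electronic energy above the separated molecules at M06-2X/6-31G(d)//B3LYP-D3(BJ)/def2-SVP in the gas phase that comes to 17.1 kcal/mol. The whole step comes with a reaction energy of -36.3 kcal/mol in electronic energy between the separate, relaxed molecules of the two sides at M06-2X/6-31G(d)//B3LYP-D3(BJ)/def2-SVP in the gas phase. Set against B3LYP-D3(BJ)/def2-SVP, M06-2X/6-31G(d)//B3LYP-D3(BJ)/def2-SVP moves the barrier, counted from the separated molecules, by 0.8 kcal/mol, which counts as about the same, both in electronic energy in the gas phase.

Stay with that name and take the other basis set. How high is the saddle point now? On the same geometries the answer is a barrier in electronic energy above the separated molecules at M06-2X/def2-TZVP//B3LYP-D3(BJ)/def2-SVP in the gas phase that comes to 19.5 kcal/mol. Beside it stands a reaction energy of -29.4 kcal/mol in electronic energy between the separate, relaxed molecules of the two sides at M06-2X/def2-TZVP//B3LYP-D3(BJ)/def2-SVP in the gas phase. Set against B3LYP-D3(BJ)/def2-SVP, M06-2X/def2-TZVP//B3LYP-D3(BJ)/def2-SVP raises the barrier, counted from the separated molecules, by 1.6 kcal/mol, both in electronic energy in the gas phase.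

One level remains, back on the basis set of the optimisation. The same two questions apply, and the first answer is a barrier in electronic energy above the separated molecules at PBE0-D3(BJ)/def2-SVP//B3LYP-D3(BJ)/def2-SVP in the gas phase that comes to 14.9 kcal/mol. For the whole step there is a reaction energy of -38.5 kcal/mol in electronic energy between the separate, relaxed molecules of the two sides at PBE0-D3(BJ)/def2-SVP//B3LYP-D3(BJ)/def2-SVP in the gas phase. Set against B3LYP-D3(BJ)/def2-SVP, PBE0-D3(BJ)/def2-SVP//B3LYP-D3(BJ)/def2-SVP lowers the barrier, counted from the separated molecules, by 3.0 kcal/mol, both in electronic energy in the gas phase.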